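The reactant end of the path holds two molecules, an azimine and an alkyne, each with every bond as drawn, and the step written out in full runs `COC(=O)[N-:1]/[N+:2](C)=[N:6]/C.c1coc([C:8]#[CH:7])n1>>COC(=O)[N:1]1[N:2](C)[N:6](C)[CH:7]=[C:8]1c1ncco1`.

As drawn, from left to right, this step is a 1,3-dipolar cycloaddition of an azimine to an alkyne.

What do the two structures offer? The azimine is a chain of three nitrogens, N1, N2 and N6. N1 bears the formal negative charge and the methoxycarbonyl group. N2 bears the formal positive charge and a methyl group. N6 carries a methyl group of its own and is joined to N2 by a double bond. The alkyne has a carbon-carbon triple bond between C7 and C8. C7 carries the hydrogen, and C8 stands on a five-membered ring with one oxygen and one nitrogen in it.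

Which bonds have to change to reach the drawn product? Two bonds form, N6-C7 and N1-C8, and these close a five-membered ring of N1, N2, N6, C7 and C8. N6-N2 drops to a single bond. C7-C8 is a double bond in the product, where C7 keeps its hydrogen and C8 keeps the ring with oxygen and nitrogen. The formal charges of the azimine are gone from the drawn product.

Numbers now enter the account. Unless something else is named, an energy here is an electronic energy at B3LYP-D3(BJ)/def2-SVP in the gas phase, and a barrier is counted from the complex of the two partners. The bond orders are of Wiberg's kind, in the IAO basis. Where do N6 and C7, and N1 and C8, stand on the stretch of the path in which the bonds change? 24% into the stretch of the path in which the bonds change, the electronic energy at B3LYP-D3(BJ)/def2-SVP in the gas phase stands at 12.7 kcal/mol above the complex of the two partners; N6-C7 is 2.15 Å long (bond order 0.24), N1-C8 is 2.56 Å long (0.11).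

How high does the path climb, and where does its summit lie? The transition state comes at 37% of the stretch of the path in which the bonds change. Judged by how far the bond changes have come, the transition state is early. The calculation finds a barrier in electronic energy above the complex of the two partners at B3LYP-D3(BJ)/def2-SVP in the gas phase that comes to 14.4 kcal/mol. Beside it stands a barrier in electronic energy above the complex of the two partners at ωB97M-V/def2-TZVP//B3LYP-D3(BJ)/def2-SVP in the gas phase that comes to 18.1 kcal/mol.

How many stages does the path have? The path has a single stage.

Do N6-C7 and N1-C8 change together, or one after the other? Along the path N6-C7 changes before N1-C8. N6-C7 is half changed at 44% of the stretch of the path in which the bonds change, and N1-C8 is half changed at 69% of that stretch.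

What do N6, C7, N1 and C8 show past the transition state? 76% into the stretch of the path in which the bonds change, the electronic energy at B3LYP-D3(BJ)/def2-SVP in the gas phase stands at 9.5 kcal/mol below the complex of the two partners; N6-C7 is 1.45 Å long (bond order 1.07), N1-C8 is 2.01 Å long (0.59). At 76% of that stretch the path is not yet at its end: the energy there lies 45.3 kcal/mol above the minimum at the product end of the path. The whole step has a reaction energy of -54.8 kcal/mol in electronic energy between the minima at the two ends of the path at B3LYP-D3(BJ)/def2-SVP in the gas phase.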